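`O=S(=O)(Nc1nccs1)c1cc(Cl)c(N[CH2:4][C@@H:8]2[CH2:1][N:6]([C:7](=O)[CH3:5])[CH2:2][CH2:9][CH2:3]2)cc1F`

The part that moves is the piperidine ring C2-C9-C3-C8-C1-N6 in `O=S(=O)(Nc1nccs1)c1cc(Cl)c(N[CH2:4][C@@H:8]2[CH2:1][N:6]([C:7](=O)[CH3:5])[CH2:2][CH2:9][CH2:3]2)cc1F`. The motion is a piperidine ring leaving its chair. Atoms C1 and C2 flank N6, which carries the acetyl group through C7, with the methyl C5 on that carbonyl carbon. Atoms C1 and C3 flank C8, which carries the methylene C4, and C4 leads through an amine nitrogen to a benzene ring bearing chlorine, fluorine and a thiazolyl sulfonamide. C4 on C8 is equatorial in the starting chair. The source of both energies and geometries is OrbMol v2 (a neural network potential).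

The forecaster began at N6, reasoning that its lone pair, shared with the acetyl carbonyl, kept it nearly flat and spared the ring some of the torsional strain a saturated carbon ring must pass through, and so placed the barrier slightly below that of plain cyclohexane. The eclipsing at the crest was expected mainly along the carbon stretch C2-C9-C3-C8, while the bonds around N6 were judged tolerant of planarity. The twist-boat was likewise put a little below the carbocyclic gap, as the flat nitrogen was thought to ease the twisted form. The acetyl group was taken to stay conjugated and keep its orientation, its strain with the neighbouring ring hydrogens changing only modestly. The forecaster saw no axial penalty to release at C4 and assumed a roughly pseudo-equatorial site for it in the twist-boat, at little extra cost. The aryl amino arm was pictured as swinging away, its amine hydrogen perhaps reaching the acetyl oxygen in some twisted geometries but probably not along the direct path, and the net effect of the substituent was judged small.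

Numbers mean gas-phase electronic energy, counted from the first minimum. The path opens with a climb of 9.4 kcal/mol to the saddle point. The path was followed from a single starting conformer. The forecast of 9.5 kcal/mol for the barrier was 0.1 kcal/mol too high. What happens at N6 on the way up? The angle sum at N6 reads 360° at the transition state, against about 355° in the chair and about 360° in the twist-boat. At the transition state the tilt about C7-N6, counted from flat, comes to about 0°. The ring sets out as a chair and ends as a twist-boat. How far does the ring travel along the path? The total pucker of the ring goes from 0.57 Å in the chair to 0.61 Å at the transition state and to 0.76 Å in the twist-boat. The potential mimics ωB97M-V/def2-TZVPD. The end lies 6.4 kcal/mol above the start, leaving a barrier of 3.0 kcal/mol for the way back. For the end minus the start the guess was 4.6 kcal/mol, 1.8 kcal/mol too low. The step ends short of the other chair, which was not computed.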